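How high is the barrier of the step `C[Si](C)(C)[c:9]1c(=O)o[cH:8][cH:3][cH:4]1.FC(F)[C:6]#[CH:2]>>C[Si](C)(C)[C@:9]12C(=O)O[C@H:8]([CH:3]=[CH:4]1)[C:6](C(F)F)=[CH:2]2`, how long are its two forming bonds at the transition state, and where on the path does that transition state stand?

The forecaster could see the structures, the bonds that change, the level, the medium and what was asked, but it could see none of the calculation's numbers. The drawing shows a six-membered ring that holds one oxygen, on one side, and a triple bond on the other. The step drawn here, read from left to right, is a Diels-Alder reaction of a 2-pyrone with an alkyne. Partner A is `C[Si](C)(C)[c:9]1[cH:4][cH:3][cH:8]oc1=O`, which bears C3, C4, C8 and C9, and partner B is `[CH:2]#[C:6]C(F)F`, which bears C2 and C6.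

The structures can be read as follows. C9 bears the trimethylsilyl group and the carbonyl carbon, and C8 bears the ring oxygen and a hydrogen. C9, C4, C3 and C8 form a chain of four ring carbons. Partner B ends in C2, which carries a hydrogen, and in C6, which carries the difluoromethyl group. Two bonds form, C9-C2 and C8-C6, so the carbonyl carbon and the ring oxygen end up as a bridge between C9 and C8. In the product C4-C3 is a double bond, C9-C4 and C3-C8 are single bonds, and C2-C6 is a double bond.

The forecaster reasoned that partner A was deactivated by its lactone carbonyl and that partner B was deactivated by its difluoromethyl group. It thought the frontier orbitals of two such partners would be poorly matched, and it concluded that the barrier would stand above that of a better matched pair. The forecaster reasoned that the trimethylsilyl group on C9 and the quaternary centre forming there should make C9-C2 the longer forming bond. It expected C8-C6 to be somewhat shorter. The forecaster assumed that charge separation along the path would stay small. It judged that the forming bonds would be moderately advanced at the saddle point, and it pictured a central transition state.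

The calculation takes over here. Energies are given in free energy (low modes after Grimme, 1 atm) at ωB97M-V/def2-TZVP//B3LYP-D3(BJ)/def2-SVP in the gas phase, unless something else is named, and a barrier is counted from the complex of the two partners. Between the partners, the gap from the HOMO of partner A to the LUMO of partner B at B3LYP-D3(BJ)/def2-SVP, 6.5 eV, and the gap from the HOMO of partner B to the LUMO of partner A at B3LYP-D3(BJ)/def2-SVP, 6.6 eV, are about the same. The path runs in one stage, and the saddle point has a single imaginary frequency of 461i cm-1.

A first measure of the climb is a 15.6 kcal/mol barrier in electronic energy above the separated molecules at B3LYP-D3(BJ)/def2-SVP in the gas phase. The barrier in question is a 28.2 kcal/mol barrier in free energy (low modes after Grimme, 1 atm) above the complex of the two partners at ωB97M-V/def2-TZVP//B3LYP-D3(BJ)/def2-SVP in the gas phase. The blind forecast of 28.0 kcal/mol for the barrier in free energy (low modes after Grimme, 1 atm) above the complex of the two partners at ωB97M-V/def2-TZVP//B3LYP-D3(BJ)/def2-SVP in the gas phase was 0.2 kcal/mol too low, which counts as a hit. The path ends at the product, with a reaction energy in free energy (low modes after Grimme, 1 atm) between the minima at the two ends of the path at ωB97M-V/def2-TZVP//B3LYP-D3(BJ)/def2-SVP in the gas phase that comes to -29.7 kcal/mol.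

The cost of reshaping the two molecules comes next: the electronic distortion energy of partner A at B3LYP-D3(BJ)/def2-SVP in the gas phase, 18.8 kcal/mol, is larger than that of partner B, 14.0 kcal/mol. Against that cost stands an electronic interaction energy of -17.1 kcal/mol between the two distorted partners at the transition state at B3LYP-D3(BJ)/def2-SVP in the gas phase.

Now the geometry of the saddle point. The optimised structure has C9-C2 measuring 2.30 Å at the transition state. The forecast of 2.35 Å for C9-C2 was 0.05 Å too long, which counts as a hit. On the oxygen-bearing side of the ring stands C8-C6 measuring 2.17 Å. The forecast of 2.20 Å for C8-C6 was 0.03 Å too long, which counts as a hit. Set side by side, C9-C2 at the transition state, 2.30 Å, is longer than C8-C6, 2.17 Å. In the product the new bonds stand at C9-C2 measuring 1.53 Å at the product end of the path and C8-C6 measuring 1.52 Å.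

The position of the saddle point needs a measure of bond change, and by bond order is meant the Wiberg bond order in the IAO basis, by charge the IAO charge, at B3LYP-D3(BJ)/def2-SVP. For the new bonds, the bond order of C9-C2 at the transition state, 0.31, and that of C8-C6, 0.35, are about the same. C9-C2 has made 31% of its change in bond order at the transition state, and C8-C6 has made 35% of its change in bond order. The two forming bonds have made 33% of their change in bond order on average. Within the ring of partner A the saddle point has a C4-C3 bond order of 1.46, a C9-C4 bond order of 1.38 and a C3-C8 bond order of 1.36. Partner B has a C2-C6 bond order of 2.45. As for the motion across the saddle point, of the stretching of the two forming bonds in the imaginary mode, C9-C2 makes up 39%. The blind forecast that the transition state would be central does not hold: the saddle point is early.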